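`F[B-:2](F)([CH2:1][CH:6]=[CH2:4])[N+:8](Cc1ccoc1)=[CH2:7]`

Let us start with what the drawing gives us before anything is computed. Boron, B2, carries two fluorines, an allyl group bound through its methylene end C1, and the nitrogen N8. N8 in turn holds a methylene linked to a furan ring and is double-bonded to a second methylene, C7. The formal charges are negative on B2 and positive on N8. Inside the allyl group, C6 is the middle carbon and C4 the terminal methylene, double-bonded to C6.

Here is the step on the board: `F[B-:2](F)([CH2:1][CH:6]=[CH2:4])[N+:8](Cc1ccoc1)=[CH2:7]>>F[B:2](F)[N:8](Cc1ccoc1)[CH2:7][CH2:4][CH:6]=[CH2:1]`.

The step drawn here, read from left to right, is a transfer of the allyl group from boron to the imine carbon within the adduct of an allylborane with an imine, over a ring of six, giving an aminoborane.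

Reading the two sides, we see that C4-C7 forms and C1-B2 breaks. Then C6-C1 rises to a double bond, C4-C6 drops to a single bond, and N8-C7 drops to a single bond. At the saddle point the reacting atoms form a ring of six, a boat.

The saddle point and the minima on both sides are optimised at B3LYP-D3(BJ)/def2-SVP, and every other level is a single point on those geometries. So we have two questions for the board. How far does each other level put the barrier from the value at the geometry's own level? And what is the reaction energy at each of them?

Here the level is B3LYP-D3(BJ)/def2-SVP in the gas phase, energies are told in electronic energy and a barrier is measured from the reactant at its lowest located minimum, save where something else is named.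

We take the shifts before the barriers. From B3LYP-D3(BJ)/def2-SVP to B3LYP/6-31G(d)//B3LYP-D3(BJ)/def2-SVP the barrier, counted from the reactant at its lowest located minimum, rises by 1.5 kcal/mol; both barriers are in electronic energy in the gas phase. Keeping that name and changing the basis set, from B3LYP-D3(BJ)/def2-SVP to B3LYP/def2-SVP//B3LYP-D3(BJ)/def2-SVP the barrier, counted from the reactant at its lowest located minimum, rises by 1.6 kcal/mol; both barriers are in electronic energy in the gas phase. Now we return to the name of the geometry's own level and make the basis set the one change: from B3LYP-D3(BJ)/def2-SVP to B3LYP-D3(BJ)/def2-TZVP//B3LYP-D3(BJ)/def2-SVP the barrier, counted from the reactant at its lowest located minimum, rises by 1.2 kcal/mol; both barriers are in electronic energy in the gas phase. Two levels remain on our list. For the one, from B3LYP-D3(BJ)/def2-SVP to M06-2X/6-31G(d)//B3LYP-D3(BJ)/def2-SVP the barrier, counted from the reactant at its lowest located minimum, rises by 1.8 kcal/mol; both barriers are in electronic energy in the gas phase. For the other, from B3LYP-D3(BJ)/def2-SVP to ωB97X-D/6-311+G(d,p)//B3LYP-D3(BJ)/def2-SVP the barrier, counted from the reactant at its lowest located minimum, rises by 4.1 kcal/mol; both barriers are in electronic energy in the gas phase.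

Now we write up the barriers themselves, starting from the geometry's own level and keeping the same sequence: with the saddle point and the minima on both sides kept as optimised at B3LYP-D3(BJ)/def2-SVP, the barrier in electronic energy above the reactant at its lowest located minimum in the gas phase comes to 11.9 kcal/mol at B3LYP-D3(BJ)/def2-SVP, 13.4 kcal/mol at B3LYP/6-31G(d), 13.5 kcal/mol at B3LYP/def2-SVP, 13.1 kcal/mol at B3LYP-D3(BJ)/def2-TZVP, 13.7 kcal/mol at M06-2X/6-31G(d) and 16.0 kcal/mol at ωB97X-D/6-311+G(d,p).

Next we turn to the product side of the board, the aminoborane `C=CCCN(Cc1ccoc1)B(F)F`, set against the reactant `C=CC[B-](F)(F)[N+](=C)Cc1ccoc1`. The calculation opens this column with a reaction energy of -25.4 kcal/mol at B3LYP-D3(BJ)/def2-SVP in the gas phase, in electronic energy, between the reactant and the product, each at its lowest located minimum. Beneath it we write a reaction energy of -24.9 kcal/mol at B3LYP/6-31G(d)//B3LYP-D3(BJ)/def2-SVP in the gas phase, in electronic energy, between the reactant and the product, each at its lowest located minimum. The next entry is a reaction energy of -24.3 kcal/mol at B3LYP/def2-SVP//B3LYP-D3(BJ)/def2-SVP in the gas phase, in electronic energy, between the reactant and the product, each at its lowest located minimum. Then comes a reaction energy of -24.3 kcal/mol at B3LYP-D3(BJ)/def2-TZVP//B3LYP-D3(BJ)/def2-SVP in the gas phase, in electronic energy, between the reactant and the product, each at its lowest located minimum. The column continues with a reaction energy of -26.6 kcal/mol at M06-2X/6-31G(d)//B3LYP-D3(BJ)/def2-SVP in the gas phase, in electronic energy, between the reactant and the product, each at its lowest located minimum. We close it with a reaction energy of -25.5 kcal/mol at ωB97X-D/6-311+G(d,p)//B3LYP-D3(BJ)/def2-SVP in the gas phase, in electronic energy, between the reactant and the product, each at its lowest located minimum.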